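Two molecules meet in this case, and a good deal can be read from what stands on their reacting atoms before any energy is considered. The alkene is `O=[N+]([O-])[C:3]1=[CH:5]CCC1`. Its C3-C5 double bond lies in a five-membered carbon ring. C3 carries the nitro group, and C5 carries one hydrogen. The azide is `Fc1ccc([N:1]=[N+:6]=[N-:7])cc1`. Its three nitrogens stand in a row: N1 carries the fluorophenyl ring, N6 is the central atom, and N7 is the terminal nitrogen and bears no substituent.

Either end of the azide can reach either end of the alkene, and this is where the fork lies. One path, the one with the nitro-bearing carbon at the substituted nitrogen, is drawn as `Fc1ccc([N:1]=[N+:6]=[N-:7])cc1.O=[N+]([O-])[C:3]1=[CH:5]CCC1>>O=[N+]([O-])[C@:3]12CCC[C@H:5]1[N:7]=[N:6][N:1]2c1ccc(F)cc1`. Here N1-C3 forms and N7-C5 forms. The other path, with the nitro-bearing carbon at the terminal nitrogen, is drawn as `Fc1ccc([N:1]=[N+:6]=[N-:7])cc1.O=[N+]([O-])[C:3]1=[CH:5]CCC1>>O=[N+]([O-])[C@:3]12CCC[C@H:5]1[N:1](c1ccc(F)cc1)[N:6]=[N:7]2`. Here N1-C5 forms and N7-C3 forms. On both paths the two new bonds belong to one step, and C3-C5 and N1-N6 each drop to a single bond. In the product of the one path, C3 and N1 are directly bonded, and the nitro group and the fluorophenyl ring stand on neighbouring ring atoms. In the product of the other, C5 lies between C3 and N1.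

From these structures the forecaster reasoned that the nitro group would pull electron density out of the double bond. It reasoned that the filled orbital of the azide would then meet the empty orbital of the alkene. The forecaster thought that the filled orbital would be largest on N7 (a mistake, since in an azide it is largest on the substituted nitrogen, here N1), and that the empty orbital would be concentrated on C5. The forecaster reasoned that N7 should therefore pair with C5 and N1 with C3, and that the reverse pairing should suit the two ends poorly. The forecaster expected that the path with the nitro-bearing carbon at the substituted nitrogen would have the lower barrier.

The level is ωB97M-V/def2-TZVP//B3LYP-D3(BJ)/def2-SVP in the gas phase, the energies are given in electronic energy and a barrier is counted from the separated molecules, unless something else is named. The blind forecast that the nitro-bearing carbon at substituted nitrogen path would have the lower barrier does not hold: the barrier in electronic energy above the separated molecules at ωB97M-V/def2-TZVP//B3LYP-D3(BJ)/def2-SVP in the gas phase on the nitro-bearing carbon at substituted nitrogen path, 14.9 kcal/mol, and that on the nitro-bearing carbon at terminal nitrogen path, 15.2 kcal/mol, are about the same.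

The two saddle points can now be taken in turn, each with its pair of new bonds. At the saddle point of the path with the nitro-bearing carbon at the substituted nitrogen, the reacting atoms form a ring of five atoms. N1-C3 at the transition state of the nitro-bearing carbon at substituted nitrogen path, 2.20 Å, is longer than N7-C5, 2.03 Å. Turning to the path in which the same two carbons meet the opposite nitrogens, N7-C3 at the transition state of the nitro-bearing carbon at terminal nitrogen path, 2.19 Å, is longer than N1-C5, 2.11 Å.

The next question concerns the gap between the two barriers. The barrier in electronic energy above the separated molecules at ωB97M-V/def2-TZVP//B3LYP-D3(BJ)/def2-SVP in the gas phase of the nitro-bearing carbon at terminal nitrogen path and that of the nitro-bearing carbon at substituted nitrogen path lie 0.3 kcal/mol apart, which counts as about the same. The nitro-bearing carbon at substituted nitrogen path and the nitro-bearing carbon at terminal nitrogen path lie too close to name a winner.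

What remains is how the two transition states compare in their position along the path and in their charges. Bond orders are Wiberg bond orders in the IAO basis and charges are IAO charges, at B3LYP-D3(BJ)/def2-SVP. The transition state is early in both paths. For the pair of new bonds on the path that joins C3 to N7, the calculation reports that N1-C5 and N7-C3 are about equally far along at the transition state of the nitro-bearing carbon at terminal nitrogen path. At the nitrogen ends of the azide, the two paths are about the same in the charge on N1 and the charge on N7, all at the transition state. The alkene carbons can be set side by side as well. The calculation has 0.06 e on C3 at the transition state of the nitro-bearing carbon at substituted nitrogen path, beside 0.02 e on C3 at the transition state of the nitro-bearing carbon at terminal nitrogen path. For the other carbon, the optimised structures show -0.11 e on C5 at the transition state of the nitro-bearing carbon at substituted nitrogen path, beside -0.07 e on C5 at the transition state of the nitro-bearing carbon at terminal nitrogen path.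

Beyond the saddle points lie the two products, `O=[N+]([O-])[C@]12CCC[C@H]1N=NN2c1ccc(F)cc1` and `O=[N+]([O-])[C@]12CCC[C@H]1N(c1ccc(F)cc1)N=N2`. The reaction energy in electronic energy between the separate, relaxed molecules of the two sides at ωB97M-V/def2-TZVP//B3LYP-D3(BJ)/def2-SVP in the gas phase on the nitro-bearing carbon at substituted nitrogen path, -34.0 kcal/mol, and that on the nitro-bearing carbon at terminal nitrogen path, -33.2 kcal/mol, are about the same.

One further pair of barriers comes from the geometry step of the same calculations. The barrier in electronic energy above the separated molecules at B3LYP-D3(BJ)/def2-SVP in the gas phase on the nitro-bearing carbon at substituted nitrogen path, 8.3 kcal/mol, is lower than that on the nitro-bearing carbon at terminal nitrogen path, 9.6 kcal/mol.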